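In `[C-:3]#[O+:5].[H]/N=[CH:7]/[NH:6]O>>[H]/N=[CH:7]/[C:3](=[O:5])[NH:6]O` the bonds to be made are C3-C7 and N6-C3, and the bond to be broken is N6-C7. A class here gathers steps in which the same bonds change; in this step a carbon-carbon bond forms, a carbon-nitrogen bond forms, a carbon-nitrogen bond breaks and a carbon-oxygen triple bond becomes a double bond; its fellow members are steps that start from two molecules, from a public data set, recomputed here. Of a structure only the changing bonds, and which of them have an atom in common, decide on membership; 10 non-hydrogen atoms is the largest member's size. One partner is carbon monoxide, with C3 carrying the formal negative charge, O5 the formal positive charge, and a triple bond as the sole bond of each atom. The other is an open chain of four non-hydrogen atoms: a nitrogen bearing one hydrogen, double-bonded to C7; C7, which bears one hydrogen; N6, which bears one hydrogen; and a hydroxy oxygen on N6. C7 and N6 are joined by a single bond, and that bond is the one C3 enters. At the saddle point three of the four labelled atoms form a ring, and the other labelled atom lies outside it. The product carries a new carbonyl group at C3, with O5 as its oxygen and no formal charge left on either atom. C3 is now bonded to C7 and to N6. N6 is the nitrogen of an amide, and C7 is an imine carbon attached to the carbonyl carbon. The geometries come from B3LYP-D3(BJ)/def2-SVP; the barriers, electronic energies in the gas phase, count from the separated molecules. This step's barrier reads 65.2 kcal/mol at B3LYP-D3(BJ)/def2-SVP and 73.0 kcal/mol at ωB97M-V/def2-TZVP, a move by +7.8 kcal/mol. The class's own record, 68 steps computed alike: a median move of +8.7 kcal/mol, eight of ten from +6.4 kcal/mol to +11.5 kcal/mol: this step lies inside that span. The barrier at ωB97M-V/def2-TZVP of a next step computed alike is estimated by its barrier at B3LYP-D3(BJ)/def2-SVP with the class's median added, give or take 2.8 kcal/mol: eight of ten or more of the counted steps lay inside. Left as it stands, this step's 65.2 kcal/mol at B3LYP-D3(BJ)/def2-SVP lies 7.8 kcal/mol from its barrier at ωB97M-V/def2-TZVP; the class's median added gives a sum of 73.9 kcal/mol, 0.9 kcal/mol away: within the allowance. This step belongs to the 68 steps counted.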